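Which bonds change in this step, and how high is its barrier? In `[BH3-:3][NH3+:9].C/[N:4]=[CH:1]/C1CCC1>>[BH2:3][NH2:9].C[NH:4][CH2:1]C1CCC1`, C1 carries one hydrogen and a cyclobutyl group, N4 carries a methyl group, and a double bond joins C1 to N4. A single bond joins B3 to N9, each with three hydrogens, boron with a formal negative charge and nitrogen with a formal positive charge. The step drawn here, read from left to right, is a transfer of two hydrogens from an amine borane to an imine. H3 leaves B3 and passes to C1: B3-H3 breaks and H3-C1 forms. H9 leaves N9 and passes to N4: H9-N9 breaks and H9-N4 forms. C1-N4 drops to a single bond. On the right stands `[BH2:3][NH2:9]`, with two hydrogens on B3, two on N9 and no formal charge on either atom. Beside it stands the amine `C[NH:4][CH2:1]C1CCC1`, whose N4 bears the methyl group, the former H9 and C1, and whose C1 bears the former H3, its original hydrogen and the cyclobutyl group. Barriers are heights above the separated molecules; barriers are told in electronic energy, at B3LYP-D3(BJ)/def2-SVP; the structures are the gas-phase ones throughout, and a solvent model is laid on them in single-point calculations. The barrier of this step is 4.6 kcal/mol in the gas phase, 9.8 kcal/mol in a conductor-like polarizable continuum model of toluene; the shift with the change of medium is +5.2 kcal/mol. With 117 steps of this class counted, the shifts centre on a median of +5.2 kcal/mol, with eight of ten inside +3.7 kcal/mol to +6.1 kcal/mol; this step is one of the counted; it lies within that span. Should a further step of the class come up, to get the barrier in the conductor-like model of toluene, add 5.2 kcal/mol to the one in the gas phase; the margin on that is 1.5 kcal/mol, the farthest that the span runs from its median; such a margin leaves the continuum model's own error aside. For the step at hand, 4.6 kcal/mol plus 5.2 kcal/mol gives 9.8 kcal/mol, the very value computed in the conductor-like model of toluene, to the tenth; the barrier in the gas phase, left as it is, lies 5.2 kcal/mol from the value computed in the conductor-like model of toluene.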